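`C[C@@H:6]1[CH2:8][C:5](c2c(F)c(F)c(F)c(F)c2F)=[N:2]1>>C/[CH:6]=[N:2]\[C:5](c1c(F)c(F)c(F)c(F)c1F)=[CH2:8]`

`CC(=O)[C:5]1=[N:2][C@H:6](C)[CH2:8]1>>CC(=O)[C:5](/[N:2]=[CH:6]\C)=[CH2:8]`

The pair shown is made of two reactions of a single class: from left to right as drawn, a four-electron ring opening of a 1-azetine each time.

The single change between the two reactions is the group on C5: the pentafluorophenyl member carries a pentafluorophenyl ring there, the acetyl member an acetyl group. The left-hand side of each reaction is a four-membered ring with one carbon-nitrogen double bond. Its atoms run C5, N2, C6, C8, with the double bond between C5 and N2 and the ring closed by the C8-C6 bond. The right-hand side of each reaction is an open chain with the atoms in the order C8, C5, N2, C6. C8-C6 is gone in both members, and it is the one bond that breaks. No pair of atoms that is unbonded on the left-hand side is bonded on the right-hand side. C5-N2 drops to a single bond, and C8-C5 and N2-C6 each rise to a double bond. The pentafluorophenyl ring is attached to C5 through one of its ring carbons, the acetyl group through its carbonyl carbon. On each side, then, the changed group sits directly on an atom whose bonds change. On the left-hand side that atom is the ring member between N2 and C8; on the right-hand side it is the chain carbon that links C8 to N2.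

The structures of reactants and products were optimised once, in the gas phase, and both media use them; either member's reaction energy is a difference between the reactant and the product, each at its lowest located minimum: right-hand side less left-hand side; two reaction energies within 1.0 kcal/mol of each other are too close to call; otherwise the more negative one is named as the lower; the four reaction energies are electronic energies, computed at B3LYP-D3(BJ)/def2-SVP. For the reaction energy in the gas phase the calculation returns -3.4 kcal/mol for the pentafluorophenyl member and -6.3 kcal/mol for the acetyl member; the acetyl member's reaction energy is the lower of the two, by 2.9 kcal/mol. In a conductor-like polarizable continuum model of acetonitrile the pentafluorophenyl member shows a reaction energy of -2.6 kcal/mol, the acetyl member one of -6.4 kcal/mol; the acetyl member's reaction energy is the lower of the two, by 3.8 kcal/mol. On paper, the acetyl member's reaction forwards and the pentafluorophenyl member's backwards add up to an exchange, whose energy is the acetyl member's reaction energy less the pentafluorophenyl member's. The shifts from the gas phase to the conductor-like model of acetonitrile are +0.8 kcal/mol (the pentafluorophenyl member) and -0.1 kcal/mol (the acetyl member); with its sign, the difference is -2.9 kcal/mol before and -3.8 kcal/mol after the change, 0.9 kcal/mol apart. For this class the count runs over 313 pairs, which draw on 264 reactions: the median shift of a reaction energy is 0.9 kcal/mol in size, the median change of a difference 0.4 kcal/mol; eight in ten differences change by 0.8 kcal/mol or less; for the 232 pairs that can be ranked in the gas phase, the ranking in the conductor-like model of acetonitrile is the same in 218, reversed in none and too close to call in 14; that count includes this pair. For one more pair from the class, carry the difference in the gas phase over unchanged; eight times out of ten the difference in the conductor-like model of acetonitrile lies within 0.8 kcal/mol of that; in 218 of the 232 ranked pairs the lower member stays the same; the 0.4 kcal/mol of a difference compares with 0.9 kcal/mol for a reaction energy on its own: at least double; agreement between the two settings is counted; the accuracy of the continuum model is a separate matter. This pair: a change of 0.9 kcal/mol in the difference, outside the 0.8 kcal/mol that covers eight pairs in ten; the acetyl member stays the lower member, in the gas phase and in the conductor-like model of acetonitrile.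

How often such an estimate holds was counted on some computed cases of the class; for further cases it may hold less often.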